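`C([C@H]1CC[C@H](C)CC1)(=O)N(CC(=O)[N:2]1[CH2:3][CH2:7][CH:4]([OH:1])[CH2:5][CH2:6]1)c1cc(sc1C(=O)O)C#CC(C)(C)C`

A hydroxyl group, O1, stands on C4, and N2 carries the carbonyl of an amide: those are the neighbours to read before anything else when you ask how this ring moves. Here is the whole molecule: `C([C@H]1CC[C@H](C)CC1)(=O)N(CC(=O)[N:2]1[CH2:3][CH2:7][CH:4]([OH:1])[CH2:5][CH2:6]1)c1cc(sc1C(=O)O)C#CC(C)(C)C`. Energies and structures stem from OrbMol v2, which is a neural network potential. Beyond that carbonyl a methylene group leads to another amide nitrogen, which holds a methylcyclohexane carbonyl and a thiophene; the thiophene bears a carboxylic acid and an alkyne capped by a tert-butyl group. The motion is a piperidine ring leaving its chair. Read the ring outward from N2: C3 and C6 are its neighbours, C7 and C5 come next, and C4 sits opposite N2. The moving atoms are these, C6-C5-C4-C7-C3-N2, with the side chain hanging from N2 and the hydroxyl from C4.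

The drawing leaves several things open. Which chair does the ring start from? Where does it go? How deep is the pucker at each point, and what happens at N2 on the way? How high is the climb, and where does it end?

The chair is the one in which O1 on C4 is equatorial. From the chair the ring goes over to a twist-boat. The potential was built to copy ωB97M-V/def2-TZVPD. At the transition state the ring's puckering amplitude comes to 0.55 Å; it is 0.56 Å in the chair and 0.77 Å in the twist-boat. The sum of the three bond angles at N2 moves from about 360° through 354° at the transition state to about 355°. Energies are gas-phase electronic energy, measured from the first minimum. The ring crosses an 11.1 kcal/mol barrier. The path was traced from one starting conformer. The step ends 4.2 kcal/mol above its start, leaving a return barrier of 6.9 kcal/mol. This is the first leg of a ring inversion; the way on to the other chair was not computed.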